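On seeing the structures, the forecaster pictured a bridged bicyclic diene with an oxygen bridge across two of its carbons. The step as drawn is `C1COC([C:1]2=[CH:6][C@H:8]3O[C@@H:9]2[CH:5]=[CH:4]3)O1>>o1[cH:9][cH:5][cH:4][cH:8]1.C1COC([C:1]#[CH:6])O1`. The step drawn here, read from left to right, is a retro-Diels-Alder loss of an alkyne from a 7-oxanorbornadiene to a furan.

An oxygen bridge spans C8 and C9. C1 and C6 share one ring double bond, and C5 and C4 share the other. C1 also carries the acetal carbon of a ring with two oxygens. C9-C1 breaks and C8-C6 breaks, while C6-C1 rises to a triple bond. The atoms C9, C5, C4 and C8 stay with the bridging oxygen and make up the furan. What leaves beside the furan is the alkyne that keeps the acetal ring on C1.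

The forecaster reasoned that both bonds would lengthen together, while the triple bond should tighten and the bridged ring should become the furan. The forecaster argued that the barrier should be set mostly by the cost of stretching two carbon-carbon single bonds in a cyclic array of six electrons. The forecaster judged that the saturated acetal carbon would neither strongly stabilise nor destabilise radical or charge character at C1. It reasoned that a slight inductive pull from that carbon might loosen C9-C1 a little and let it run a small margin ahead of C8-C6. The transition state should be nearly synchronous, with both breaking bonds stretched into the range of pericyclic cleavage and C9-C1 slightly the longer. The forecaster reasoned that the strong stabilisation of the product side should keep the transition state from being late. It concluded that the breaking bonds would be well stretched, while the new sextet would be only partly developed. It expected a central transition state.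

The geometry comes next. The optimised reactant has a C9-C1 distance of 1.55 Å at the reactant end of the path and a C8-C6 distance of 1.55 Å. The calculation then arrives at a C9-C1 distance of 2.15 Å at the transition state. The forecast of 2.20 Å for C9-C1 is 0.05 Å longer than the calculated value and counts as a hit. For the other bond, the optimised structure has a C8-C6 distance of 2.14 Å. The forecast of 2.15 Å for C8-C6 is 0.01 Å longer than the calculated value and counts as a hit. The saddle point carries a single imaginary frequency of 515i cm-1. Of the stretching of the two breaking bonds in the imaginary mode, C9-C1 makes up 49%. The path runs in one stage, and along the path C9-C1 and C8-C6 change together.

The next question is how high the step climbs. Unless something else is named, an energy here is an electronic energy at ωB97M-V/def2-TZVP on geometries from B3LYP-D3(BJ)/def2-SVP in the gas phase, and a barrier is counted from the minimum at the reactant end of the path. Next comes a reaction energy in electronic energy between the minima at the two ends of the path at ωB97M-V/def2-TZVP//B3LYP-D3(BJ)/def2-SVP in the gas phase that comes to 14.3 kcal/mol. For the climb itself, the calculation gives a 41.1 kcal/mol barrier in electronic energy above the minimum at the reactant end of the path at ωB97M-V/def2-TZVP//B3LYP-D3(BJ)/def2-SVP in the gas phase. The blind forecast of 32.0 kcal/mol for the barrier in electronic energy above the minimum at the reactant end of the path at ωB97M-V/def2-TZVP//B3LYP-D3(BJ)/def2-SVP in the gas phase lies 9.1 kcal/mol under the calculated value.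

How far have the bonds come at the transition state? The charges are IAO charges and the bond orders are of Wiberg's kind, in the IAO basis, at B3LYP-D3(BJ)/def2-SVP. The two breaking bonds stand at C9-C1 with a bond order of 0.38 at the transition state and C8-C6 with a bond order of 0.41. Around the furan ring in the making appear C9-C5 with a bond order of 1.31, C4-C8 with a bond order of 1.30 and C5-C4 with a bond order of 1.55. The future triple bond appears as C6-C1 with a bond order of 2.41.

Charges complete the account of the four carbons that separate. The two alkyne carbons begin with C6 with a charge of -0.16 e at the reactant end of the path and C1 with a charge of -0.04 e. The same atoms then carry C6 with a charge of -0.22 e at the transition state and C1 with a charge of -0.10 e. On the furan side the pair begins with C9 with a charge of 0.07 e at the reactant end of the path and C8 with a charge of 0.08 e. These two atoms then carry C9 with a charge of 0.05 e at the transition state and C8 with a charge of 0.06 e.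

The remaining question is where the saddle point stands between the two ends. C9-C1 has covered 61% of the way to its product bond order, and C8-C6 has covered 59% of the way to its product bond order. The two breaking bonds have made 60% of their change in bond order on average. The calculation also assigns the step a synchronicity of 0.98 at the transition state. At the transition state, C9-C1 and C8-C6 are about equally far along. The blind forecast that the transition state would be central holds: this is a central transition state.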